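A: In `CC(=O)O[C:3]1=[C:9](C)[CH2:5][S:7](=O)(=O)[CH2:6]1>>CC(=O)O[C:3]([C:9](C)=[CH2:5])=[CH2:6].O=[S:7]=O` the bonds to break are C5-S7 and C6-S7. Nothing new is joined: no two atoms that stand apart in the ring end up bonded to each other.

B: And the ring itself, as drawn?

A: It has five members, C3, C9, C5, S7 and C6: four carbons and one sulfur. C3 carries the acetate group through its oxygen, C9 carries a methyl group, and these two carbons share the one double bond of the ring. S7 bears two oxygens, with the methylene carbons C5 and C6 on either side.

B: Is the ring symmetrical about the sulfur?

A: As drawn it is not. C5 is joined to C9, the carbon with the methyl group, and C6 is joined to C3, the carbon with the acetate group. The two carbon-sulfur bonds are different bonds.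

B: Where does the sulfur go?

A: It leaves with both its oxygens as `O=S=O`, sulfur dioxide. Four ring carbons stay behind as an open chain, C6, C3, C9, C5, in that order.

B: Then the double bond has to move.

A: C9-C3 drops to a single bond. C5-C9 rises to a double bond. C3-C6 rises to a double bond. The chain is now the diene `[CH2:5]=[C:9](C)[C:3](=[CH2:6])OC(C)=O`, with methylene ends at C5 and C6.

B: And the substituents?

A: The acetate group stays on C3 and the methyl group stays on C9, and none of their own bonds changes.

B: Is all of this one event?

A: In the calculation it is a single step, with C5-S7 and C6-S7 lost in the same step, and one saddle point joins the ring to the two products.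

B: How high is that saddle point?

A: Energies are electronic, at B3LYP-D3(BJ)/def2-SVP; the barrier is counted from the minimum at the reactant end of the path; each number in a solvent rests on single points at the gas-phase geometries and is set against the gas phase; 0.5 kcal/mol or less counts as about the same.

B: The calculation gives this step a barrier of 21.3 kcal/mol in the gas phase.

A: In the conductor-like model acetonitrile raises the barrier by 1.0 kcal/mol and toluene raises it by 0.6 kcal/mol.

B: In SMD acetonitrile raises the barrier by 1.1 kcal/mol and toluene raises it by 0.7 kcal/mol.

A: The conductor-like model and SMD lie within 0.5 kcal/mol of each other in the barrier, for each solvent.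

B: Charges are IAO charges.

A: The labelled atoms are the ring carbons C3, C9, C5 and C6 and the ring sulfur S7, and at them C5-S7 and C6-S7 break, C5-C9 and C3-C6 rise to double bonds, and C9-C3 drops to a single bond.

B: At the transition state the labelled atoms bear 0.61 e less charge, signs aside, than at the reactant end of the path.

A: Of every 100 steps computed alike whose labelled atoms bear over 0.10 e less charge, signs aside, at the transition state, acetonitrile in the conductor-like model lowers the barrier in 31, leaves it about the same in 36 and raises it in 33: this step is one of the 33 with the higher barrier; in SMD acetonitrile raises this step's barrier. On the same geometries the more reliable ωB97M-V/def2-TZVP gives this step a gas-phase barrier of 35.3 kcal/mol.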